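Question: where on its path does the saddle point of this step lie, and where does that place it among the steps of its class?

At the reactant end of the path, before any bond has started to change, there is one molecule, and the step as drawn leads from it to two: `C[C:3]1=[C:7](c2ccco2)[O:6][C:10](=[O:4])[C:5]1=[O:8]>>C[C:3]([C:7](c1ccco1)=[O:6])=[C:5]=[O:8].[C-:10]#[O+:4]`. As drawn, from left to right, this step is a loss of carbon monoxide from a furan-2,3-dione to an alpha-oxoketene.

The reactant is `C[C:3]1=[C:7](c2ccco2)[O:6][C:10](=[O:4])[C:5]1=[O:8]`. Its central ring has five atoms, which run C3, C7, O6, C10, C5 and back to C3. C3 and C7 share the one carbon-carbon double bond of that ring. C3 carries a methyl group. C7 carries a furan ring, joined through the furan carbon that stands next to the furan oxygen, and C7 is also bonded to the ring oxygen O6. C10 stands between O6 and C5 and carries the carbonyl oxygen O4. C5 stands between C10 and C3 and carries the carbonyl oxygen O8. Thus C10 and C5 are two adjacent carbonyl carbons, and neither bears a hydrogen or a carbon group outside the ring.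

Now the answer, starting with the bonds. Two bonds break, O6-C10 and C10-C5, and these are the two bonds that hold C10 in the ring. C10 leaves with O4 as `[C-:10]#[O+:4]`, drawn with a formal negative charge on C10 and a formal positive charge on O4. C10-O4, a double bond in the reactant, is a triple bond in that product. The rest of the ring opens to the alpha-oxoketene `C[C:3](=[C:5]=[O:8])[C:7](=[O:6])c1ccco1`. In this chain O6-C7 rises to a double bond, and O6 is now a ketone oxygen on C7. C3-C7 drops to a single bond. C5-C3 rises to a double bond, and C3, C5 and O8 make up the ketene unit. C5-O8 is drawn as a double bond on both sides of the arrow. The methyl group stays on C3, now a carbon of the ketene unit, and the furan ring stays on C7, now the ketone carbon. C7 and C3 remain neighbours, joined by C3-C7.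

A bond's progress is the share made of its change in Wiberg bond order from end to end of the path; the energies, electronic, in the gas phase, at B3LYP-D3(BJ)/def2-SVP, count from the minimum at the reactant end of the path. This step's barrier is 34.7 kcal/mol and its reaction energy +24.3 kcal/mol. The saddle point in numbers: O6-C10 2.13 Å (bond order 0.21) and C10-C5 2.19 Å (bond order 0.28). At the saddle point the two breaking bonds have come 74% of their way on the mean; its class, 158 steps computed alike, has a median of 69%, with eight of ten from 65% to 74%: this step lies at the upper edge of that span, within a point of its end. These steps split at their median reaction energy, +18.8 kcal/mol: the less uphill half has its saddle points at a median of 67%, the other half at 72%: in this class the bonds have come less far at the saddle points of the less uphill steps; this step is of the more uphill half. Three classes, computed alike and ordered by their median reaction energies, each with that median and, behind it, the median of how far the bonds have come at its saddle points: 233 steps of the kind a 1,3-dipolar cycloaddition of a diazo compound to an alkyne: -44.0 kcal/mol, 27%; 657 steps of the kind a 1,3-dipolar cycloaddition of a diazo compound to an alkene: -23.3 kcal/mol, 34%; this step's own class, 158 steps: +18.8 kcal/mol, 69%. Over the steps of this step's class the bond in O6-C10's place is the further along at the saddle point in 78 of every 100, the one in C10-C5's place in 0; in 22 the two are level or no call can be made; for this step no call can be made. Eight of ten or more of the steps of this step's class keep within 5 points of its median; allow for as much on a next step of the class; less far the less uphill that next step is. This step's reaction energy is better taken from ωB97M-V/def2-TZVP, which on the same geometries gives +16.8 kcal/mol. At ωB97M-V/def2-TZVP the median reaction energy for this step's class would be about +12 kcal/mol in place of +18.8 kcal/mol. At ωB97M-V/def2-TZVP the median reaction energy for the 1,3-dipolar cycloaddition of a diazo compound to an alkene would be about -31 kcal/mol in place of -23.3 kcal/mol.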